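`Fc1cc(F)cc([C:4]2=[C:5](Cl)[C@@H:3]3CC[C@H:6]2[C:2]3=[O:9])c1`

Start with the bonds, and you will see how short the list of breaking bonds is. Two have to break, C3-C2 and C6-C2, and both belong to the same atom, C2, in this step: `Fc1cc(F)cc([C:4]2=[C:5](Cl)[C@@H:3]3CC[C@H:6]2[C:2]3=[O:9])c1>>[O+:9]#[C-:2].Fc1cc(F)cc([C:4]2=[CH:6]CC[CH:3]=[C:5]2Cl)c1`. The step drawn here, read from left to right, is a cheletropic loss of carbon monoxide from a cyclic ketone to a diene.

Now read the left side with me. The reactant is `[O:9]=[C:2]1[C@H:3]2CC[C@@H:6]1[C:4](c1cc(F)cc(F)c1)=[C:5]2Cl`. C2 carries O9 as a ketone and is tied to C3 and to C6, so it forms a one-atom bridge across a six-membered ring. That ring runs from C3 to C5, on to C4 and C6, and then through two methylene carbons back to C3. C5 bears the chlorine. C4 bears a phenyl ring with fluorine at both meta positions. C5 and C4 share the double bond as drawn.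

Now take the right side. C2 and O9 stand alone as carbon monoxide, `[C-]#[O+]`, drawn with a triple bond and with a formal charge on each atom. The six-membered ring remains as the diene `Fc1cc(F)cc([C:4]2=[CH:6]CC[CH:3]=[C:5]2Cl)c1`. Compare the two drawings and you find that the ring's bonds are redrawn as well: C3-C5 rises to a double bond, C4-C6 rises to a double bond, and C5-C4 drops to a single bond. C3 and C6 each carry a hydrogen on both sides of the arrow, and the chlorine and the phenyl ring stay on their carbons.

Energies and distances along the way come from the calculation, and you need two conventions for them. Unless something else is named, an energy here is an electronic energy at B3LYP-D3(BJ)/def2-SVP in the gas phase and a barrier is counted from the minimum at the reactant end of the path. The charges are IAO charges and the bond orders are of Wiberg's kind, in the IAO basis.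

Put your eye on C2 and on its distances to C3 and C6. 2% of the way along the stretch of the path in which the bonds change, the electronic energy at B3LYP-D3(BJ)/def2-SVP in the gas phase lies 10.6 kcal/mol above the minimum at the reactant end of the path; C3-C2 measures 1.65 Å (bond order 0.83), C6-C2 measures 1.58 Å (0.89).

Where on the way does the transition state lie, as C3-C2 and C6-C2 come apart? The transition state comes at 50% of the stretch of the path in which the bonds change. How high is the climb to it? In the calculation the step has a barrier that comes to 36.5 kcal/mol in electronic energy above the minimum at the reactant end of the path at B3LYP-D3(BJ)/def2-SVP in the gas phase. Beside it stands a barrier that comes to 38.6 kcal/mol in electronic energy above the minimum at the reactant end of the path at ωB97M-V/def2-TZVP//B3LYP-D3(BJ)/def2-SVP in the gas phase. How far have the bond changes come at that saddle point? Judged by how far the bond changes have come at the transition state, 57% on average (under 40% early, over 60% late), the transition state is central; the per cent of the stretch says where it lies on the way, which is another measure. The path runs in one stage.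

Return once again to C2 and its distances to C3 and C6. 77% of the way along the stretch of the path in which the bonds change, the electronic energy at B3LYP-D3(BJ)/def2-SVP in the gas phase lies 29.1 kcal/mol above the minimum at the reactant end of the path; C3-C2 measures 2.44 Å (bond order 0.12), C6-C2 measures 2.36 Å (0.15). The path goes on beyond the point at 77% of that stretch: the energy there is still 18.2 kcal/mol above the minimum at the product end of the path. Overall the step has a reaction energy of 10.9 kcal/mol in electronic energy between the minima at the two ends of the path at B3LYP-D3(BJ)/def2-SVP in the gas phase.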